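Look first at what the forecaster could see, and what not. It had the structures, the bonds that change, the level and the medium, and it had no number from the calculation. You get the same view here: `C[Si](C)(C)[C:1]#[N+:7][O-:9].CO[C:8]#[CH:3]>>CO[c:8]1[c:1]([Si](C)(C)C)[n:7][o:9][cH:3]1`. The step drawn here, read from left to right, is a 1,3-dipolar cycloaddition of a nitrile oxide to an alkyne. Partner A is `C[Si](C)(C)[C:1]#[N+:7][O-:9]`, which bears C1, N7 and O9, and partner B is `[CH:3]#[C:8]OC`, which bears C3 and C8.

Read the drawing with me. C1 carries the trimethylsilyl group and is joined to N7, and N7 is joined to O9. C8 carries the methoxy group, and C3 is the terminal carbon with its hydrogen. Two bonds form, C1-C8 and O9-C3, and the product is a five-membered ring made of C1, N7, O9, C3 and C8.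

What can you reason from that alone? The forecaster reasoned that the methoxy oxygen would push density onto C3. It judged C3 to be the nucleophilic end of the alkyne and C8 the electrophilic end. It judged C1 to be the electrophilic end of the nitrile oxide and O9 the nucleophilic one. The forecaster concluded that the new bonds would pair electrophile with electrophile and nucleophile with nucleophile. The forecaster argued that such a mismatch should push the barrier up. It pictured long forming bonds at the transition state, for C1-C8 and for O9-C3. The forecaster reasoned that the step should be strongly exothermic, and it concluded that the transition state should be early.

Now to the calculation. What follows is electronic energy at ωB97M-V/def2-TZVP on geometries from B3LYP-D3(BJ)/def2-SVP in the gas phase, with each barrier counted from the separated molecules, wherever nothing else is named.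

How high is the climb? One figure is a barrier of 14.2 kcal/mol at B3LYP-D3(BJ)/def2-SVP in the gas phase, in electronic energy, above the separated molecules. The second figure is a barrier of 19.6 kcal/mol at ωB97M-V/def2-TZVP//B3LYP-D3(BJ)/def2-SVP in the gas phase, in electronic energy, above the separated molecules. The blind forecast of 15.0 kcal/mol for the barrier in electronic energy above the separated molecules at ωB97M-V/def2-TZVP//B3LYP-D3(BJ)/def2-SVP in the gas phase turned out 4.6 kcal/mol too low.

What sort of path is it? Along the path the bonds change in one stage. Over the whole step the calculation has a -73.4 kcal/mol reaction energy at ωB97M-V/def2-TZVP//B3LYP-D3(BJ)/def2-SVP in the gas phase, in electronic energy, between the separate, relaxed molecules of the two sides.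

What does reaching the saddle point cost each partner? The electronic distortion energy of partner B at B3LYP-D3(BJ)/def2-SVP in the gas phase, 9.7 kcal/mol, is smaller than that of partner A, 20.6 kcal/mol. Against that stands an electronic interaction energy of -16.0 kcal/mol between the two distorted partners at the transition state at B3LYP-D3(BJ)/def2-SVP in the gas phase.

And the frontier orbitals? Partner A has the HOMO of partner A at -7.0 eV at B3LYP-D3(BJ)/def2-SVP and the LUMO of partner A at 0.0 eV at B3LYP-D3(BJ)/def2-SVP. Partner B has the HOMO of partner B at -6.6 eV at B3LYP-D3(BJ)/def2-SVP and the LUMO of partner B at 1.3 eV at B3LYP-D3(BJ)/def2-SVP. Of the two possible pairings, the gap from the HOMO of partner B to the LUMO of partner A at B3LYP-D3(BJ)/def2-SVP, 6.6 eV, is smaller than the gap from the HOMO of partner A to the LUMO of partner B at B3LYP-D3(BJ)/def2-SVP, 8.3 eV.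

Now turn to the geometry of the saddle point, where the reacting atoms form a ring of five atoms. The optimised structure has a C1-C8 distance of 2.13 Å at the transition state. The forecast of 2.20 Å for C1-C8 turned out 0.07 Å too long, which counts as a hit. For the carbon-oxygen contact, the same structure has an O9-C3 distance of 2.33 Å. The forecast of 2.35 Å for O9-C3 turned out 0.02 Å too long, which counts as a hit. For scale, take a C1-C8 distance of 1.44 Å at the product end of the path and an O9-C3 distance of 1.35 Å.

How far have the bonds come by then? The charges are IAO charges and the bond orders are of Wiberg's kind, in the IAO basis, at B3LYP-D3(BJ)/def2-SVP. Among the bonds giving up order, you find a bond order of 1.44 for N7-O9 at the transition state, a bond order of 2.12 for C1-N7 and a bond order of 2.46 for C8-C3. Of the forming bonds, C1-C8 has covered 26% of the way to its product bond order, and O9-C3 has covered 20% of the way to its product bond order. On average the two forming bonds stand at 23% of their change in bond order. The blind forecast that the transition state would be early holds: the transition state is early.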